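`Cl[C:3]#[N+:5][O-:9].COc1ccc(C[C:2]#[CH:6])cc1>>COc1ccc(C[c:2]2[o:9][n:5][c:3](Cl)[cH:6]2)cc1`

`[CH:3]#[N+:5][O-:9].COc1ccc(C[C:2]#[CH:6])cc1>>COc1ccc(C[c:2]2[o:9][n:5][cH:3][cH:6]2)cc1`

The pair shown is made of two reactions of a single class: each time, from left to right as drawn, a 1,3-dipolar cycloaddition of a nitrile oxide to an alkyne.

Both reactions start from the same terminal alkyne: C6 carries a hydrogen atom, and C2 carries a methylene group joined to a benzene ring with a methoxy group para to it. In each reaction the alkyne meets a nitrile oxide, a chain of C3, N5 and O9 with a triple bond between C3 and N5, a positive formal charge on N5 and a negative one on O9. The right-hand side of each reaction is a single molecule with a five-membered ring of C2, O9, N5, C3 and C6. Two bonds are new on the right: C3-C6 forms and O9-C2 forms, and these close the ring. As drawn, no bond between two atoms breaks. Written with alternating bonds, the ring has a double bond at C3-N5 and a double bond at C6-C2, where the left-hand side has triple bonds, and the two formal charges are gone. The one group changed is the substituent on C3: a chlorine atom in the chloro member, a hydrogen atom in the hydrogen member. It sits directly on an atom whose bonds change, at the carbon end of the nitrile oxide on the left and on the ring carbon between N5 and C6 on the right.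

One definition serves both members: right-hand side less left-hand side, taken between the separate, relaxed molecules of the two sides; the reaction energies compared are electronic ones, for the gas phase; lower means more negative or less positive, and a lower member is named only where the two differ by more than 1.0 kcal/mol; at neither level is a structure relaxed again: reactants and products stand as optimised at B3LYP-D3(BJ)/def2-SVP.

At M06-2X/def2-TZVP, -92.9 kcal/mol is computed as the reaction energy of the chloro member, -83.1 kcal/mol as that of the hydrogen member; the chloro member's reaction energy is the lower of the two, by 9.8 kcal/mol.

At ωB97M-V/def2-TZVP the chloro member shows a reaction energy of -98.2 kcal/mol, the hydrogen member one of -87.1 kcal/mol, so that the chloro member lies 11.1 kcal/mol lower.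

The hydrogen member's reaction energy less the chloro member's equals the energy of an exchange on paper, in which the hydrogen member's reaction runs forwards and the chloro member's backwards.

Putting ωB97M-V/def2-TZVP in place of M06-2X/def2-TZVP shifts the chloro member's reaction energy by -5.3 kcal/mol and the hydrogen member's by -4.0 kcal/mol: the difference goes from +9.8 kcal/mol to +11.1 kcal/mol, a change of 1.3 kcal/mol.

For this class the count runs over 245 pairs, which draw on 172 reactions: by size, reaction energies shift by 4.9 kcal/mol in the median and differences change by 0.2 kcal/mol; eight in ten differences change by no more than 0.6 kcal/mol; a lower member can be named at M06-2X/def2-TZVP in 154 pairs: at ωB97M-V/def2-TZVP the same member is lower in 141, the other in none, and the call is too close in 13; this pair was itself counted for the class.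

On a further pair from this class, the difference at M06-2X/def2-TZVP serves as the estimate at ωB97M-V/def2-TZVP, to within 0.6 kcal/mol eight times out of ten; of the 154 ranked pairs the ranking survives in 141; single reaction energies are shifted at least twice as much, 4.9 kcal/mol against 0.2 kcal/mol in the median; whether either level is right in itself, these counts do not say.

This pair: a change of 1.3 kcal/mol in the difference, outside the 0.6 kcal/mol that covers eight pairs in ten; at M06-2X/def2-TZVP as at ωB97M-V/def2-TZVP, the lower reaction energy belongs to the chloro member.

How often such an estimate holds was counted on some computed cases of the class; for further cases it may hold less often.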